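How high is the barrier of this step, and what does the number depend on?

In `CCC/[CH:2]=[N+:6]1/CCC(=O)[N-:9]1.[CH2:8]=[O:7]>>CCC[C@H:2]1[N:6]2CCC(=O)[N:9]2[O:7][CH2:8]1`, the bonds C2-C8 and N9-O7 have to form, while C2-N6 drops to a single bond and C8-O7 drops to a single bond. In the ring-bearing molecule, C2 is doubly bonded to the positively charged N6, and N6 carries the negatively charged N9, which stands next to the carbonyl group of the ring. The other molecule offers C8 and O7, joined by a double bond. C8 goes to C2 and O7 goes to N9, so a new ring closes through N6 and N9. The product `CCC[C@@H]1CON2C(=O)CCN12` then carries two rings, each of five atoms.

The step drawn here, read from left to right, is a 1,3-dipolar cycloaddition of an azomethine imine to a carbonyl group. This way round is one of two ways in which these two partners could add; calculation alone does not settle which way such partners take in an experiment.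

Three questions are open. What kind of energy does the number mean? From which zero is it counted? And where does the step lead?

As a reference, unless something else is named, barriers are counted from the separated molecules and given in electronic energy, in the gas phase, at ωB97M-V/def2-TZVP//B3LYP-D3(BJ)/def2-SVP. The bare electronic energy comes first, and the calculation assigns this saddle point a barrier that comes to 17.9 kcal/mol in electronic energy above the separated molecules at ωB97M-V/def2-TZVP//B3LYP-D3(BJ)/def2-SVP in the gas phase. The zero-point term enters next, which brings a barrier that comes to 20.7 kcal/mol in electronic energy with zero-point energy above the separated molecules at ωB97M-V/def2-TZVP//B3LYP-D3(BJ)/def2-SVP in the gas phase. Enthalpy is the following kind, with a barrier that comes to 19.3 kcal/mol in enthalpy above the separated molecules at ωB97M-V/def2-TZVP//B3LYP-D3(BJ)/def2-SVP in the gas phase. The free energy of the same saddle point opens with a barrier that comes to 33.2 kcal/mol in free energy (harmonic, 1 atm) above the separated molecules at ωB97M-V/def2-TZVP//B3LYP-D3(BJ)/def2-SVP in the gas phase. A changed treatment of the low modes leaves a barrier that comes to 32.9 kcal/mol in free energy (low modes after Grimme, 1 atm) above the separated molecules at ωB97M-V/def2-TZVP//B3LYP-D3(BJ)/def2-SVP in the gas phase.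

The standard state of a dissolved species is the reference concentration at which its free energy is counted. On that footing, the harmonic treatment shows a barrier that comes to 31.3 kcal/mol in free energy (harmonic, 1 M) above the separated molecules at ωB97M-V/def2-TZVP//B3LYP-D3(BJ)/def2-SVP in the gas phase. The treatment of the low modes then gives a barrier that comes to 31.0 kcal/mol in free energy (low modes after Grimme, 1 M) above the separated molecules at ωB97M-V/def2-TZVP//B3LYP-D3(BJ)/def2-SVP in the gas phase.

All of these count from the separated molecules. The two partners also form a complex at the reactant end of the path, and that minimum is a zero of its own. Counted from it, the electronic energy shows a barrier that comes to 26.7 kcal/mol in electronic energy above the complex of the two partners at ωB97M-V/def2-TZVP//B3LYP-D3(BJ)/def2-SVP in the gas phase. The matching free energy is a barrier that comes to 29.2 kcal/mol in free energy (low modes after Grimme, 1 M) above the complex of the two partners at ωB97M-V/def2-TZVP//B3LYP-D3(BJ)/def2-SVP in the gas phase. As for the two zeros themselves, counted from the complex of the two partners the barrier in electronic energy at B3LYP-D3(BJ)/def2-SVP in the gas phase is 10.3 kcal/mol higher than counted from the separated molecules. One caution: in a basis of this size each partner borrows the other's basis functions once the two are close, which lowers the complex and the transition state by a few kcal/mol against the separated molecules (basis-set superposition).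

The end of the path remains. The step shows a reaction energy that comes to 21.0 kcal/mol in electronic energy between the minima at the two ends of the path at B3LYP-D3(BJ)/def2-SVP in the gas phase. The step has a reaction energy that comes to 14.0 kcal/mol in electronic energy between the minima at the two ends of the path at ωB97M-V/def2-TZVP//B3LYP-D3(BJ)/def2-SVP in the gas phase.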